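`C[CH2:3][C@H:2](C=O)[N+:7](C)(C)[O-:8]`

A: Look at C2 in `C[CH2:3][C@H:2](C=O)[N+:7](C)(C)[O-:8]`: it bears the aldehyde group, one hydrogen and N7. N7 has a positive formal charge and carries two methyl groups and O8, which has a negative formal charge. Next door, C3 bears a methyl group and, among its hydrogens, H3.

B: What has to change on the way to `C/C=C\C=O` and `CN(C)O`?

A: H3-O8 forms, H3-C3 breaks, C2-N7 breaks, and C3-C2 rises to a double bond. In the transition state, the aldehyde carbonyl group is s-trans to the forming C3-C2 double bond.

B: What would someone with only the structures have foreseen?

A: The forecaster reasoned that O8 would act as an internal base on H3. It expected the new double bond to be conjugated with the carbonyl. The forecaster thought that this conjugation should bring the climb below that of a plain alkyl amine oxide. The forecaster judged that the saddle point would sit at a moderate height. The forecaster argued that the new bond to H3 and the conjugated pi bond would outweigh the lost C2-N7 bond and the lost zwitterionic stabilization. The step should therefore be moderately downhill.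

B: How high is the climb, then?

A: First the ground rule: unless something else is named, an energy here is an electronic energy at ωB97M-V/def2-TZVP on geometries from B3LYP-D3(BJ)/def2-SVP in the gas phase, and a barrier is counted from the reactant at its lowest located minimum. The calculation reaches the saddle point with a barrier in electronic energy above the reactant at its lowest located minimum at ωB97M-V/def2-TZVP//B3LYP-D3(BJ)/def2-SVP in the gas phase that comes to 25.6 kcal/mol. The blind forecast of 25.0 kcal/mol for the barrier in electronic energy above the reactant at its lowest located minimum at ωB97M-V/def2-TZVP//B3LYP-D3(BJ)/def2-SVP in the gas phase lies 0.6 kcal/mol under the calculated value and counts as a hit.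

B: And the balance between the two sides?

A: The step as a whole comes out as a reaction energy of 3.0 kcal/mol in electronic energy between the separate, relaxed molecules of the two sides at ωB97M-V/def2-TZVP//B3LYP-D3(BJ)/def2-SVP in the gas phase. On that balance, the blind forecast of -7.0 kcal/mol for the reaction energy in electronic energy between the separate, relaxed molecules of the two sides at ωB97M-V/def2-TZVP//B3LYP-D3(BJ)/def2-SVP in the gas phase lies 10.0 kcal/mol under the calculated value.

B: From what other point can the climb be counted?

A: The path has an end of its own, and from there the calculation has a barrier in electronic energy above the minimum at the reactant end of the path at ωB97M-V/def2-TZVP//B3LYP-D3(BJ)/def2-SVP in the gas phase that comes to 24.1 kcal/mol.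

B: Now the methods. What happens on the same geometries?

A: Keeping the structures of the saddle point and of the minima on both sides as B3LYP-D3(BJ)/def2-SVP gave them, the barrier in electronic energy above the reactant at its lowest located minimum in the gas phase is 11.9 kcal/mol at B3LYP-D3(BJ)/def2-SVP, 15.5 kcal/mol at B3LYP/6-31G(d), 19.0 kcal/mol at ωB97X-D/def2-SVP and 25.6 kcal/mol at ωB97M-V/def2-TZVP.

B: Take the shifts against the geometry's own level, one at a time.

A: In electronic energy in the gas phase, the change from B3LYP-D3(BJ)/def2-SVP to B3LYP/6-31G(d)//B3LYP-D3(BJ)/def2-SVP raises the barrier, counted from the reactant at its lowest located minimum, by 3.6 kcal/mol. Then the next one: in electronic energy in the gas phase, the change from B3LYP-D3(BJ)/def2-SVP to ωB97X-D/def2-SVP//B3LYP-D3(BJ)/def2-SVP raises the barrier, counted from the reactant at its lowest located minimum, by 7.1 kcal/mol.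

B: What remains is the surrounding medium.

A: There are two media, with two models each. Going from the gas phase to a conductor-like polarizable continuum model of acetonitrile at B3LYP-D3(BJ)/def2-SVP, in electronic energy, raises the barrier, counted from the reactant at its lowest located minimum, by 5.3 kcal/mol. Going from the gas phase to the SMD (solvation model based on density) continuum model of acetonitrile at B3LYP-D3(BJ)/def2-SVP, in electronic energy, raises the barrier, counted from the reactant at its lowest located minimum, by 4.4 kcal/mol.

B: And the second medium?

A: Going from the gas phase to a conductor-like polarizable continuum model of toluene at B3LYP-D3(BJ)/def2-SVP, in electronic energy, raises the barrier, counted from the reactant at its lowest located minimum, by 2.8 kcal/mol. Going from the gas phase to the SMD (solvation model based on density) continuum model of toluene at B3LYP-D3(BJ)/def2-SVP, in electronic energy, raises the barrier, counted from the reactant at its lowest located minimum, by 1.8 kcal/mol.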